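One new bond has to be made in `CCO[C:3](=[CH2:1])[N-:2][N+:7]#[C:6]C>>CCO[C:3]1=[N:2][N:7]=[C:6](C)[CH2:1]1`: C6-C1, which joins the methylene end C1 to C6, the carbon that carries the methyl group. No drawn bond breaks outright. Comparing the two drawings, C3-C1 drops to a single bond, N2-C3 rises to a double bond, and C6-N7 goes from triple to double. The minus charge on N2 and the plus charge on N7 of the starting material are gone in the product. The open chain ends up as a five-membered ring holding both nitrogens, with the ethoxy group and the methyl group still attached.

The step drawn here, read from left to right, is a 1,5-electrocyclisation of an N-vinyl nitrile imine.

A synthetic chemist wants one number from this: how high is the climb to the saddle point? That number comes with conditions attached, and one saddle point can carry several correct barriers. What kind of energy is being quoted? Counted from which starting point? With which method, and in which surroundings? How far does the value move when one of these changes?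

To fix a reference, barriers are counted from the reactant at its lowest located minimum; unless something else is named they are given in electronic energy, in the gas phase, at ωB97M-V/def2-TZVP//B3LYP-D3(BJ)/def2-SVP. On that footing the step needs a barrier of 13.4 kcal/mol in electronic energy above the reactant at its lowest located minimum at ωB97M-V/def2-TZVP//B3LYP-D3(BJ)/def2-SVP in the gas phase.

Now I keep the structures and swap the method. On the geometries optimised at B3LYP-D3(BJ)/def2-SVP, the saddle point's and those of the minima on both sides, the barrier in electronic energy above the reactant at its lowest located minimum in the gas phase comes to 15.7 kcal/mol at B3LYP-D3(BJ)/def2-SVP, 14.8 kcal/mol at ωB97X-D/6-311+G(d,p), 15.5 kcal/mol at ωB97X-D/def2-TZVP and 13.4 kcal/mol at ωB97M-V/def2-TZVP. Two of those values are worth holding against the one that opens the row. In electronic energy in the gas phase, the change from B3LYP-D3(BJ)/def2-SVP to ωB97X-D/6-311+G(d,p)//B3LYP-D3(BJ)/def2-SVP moves the barrier, counted from the reactant at its lowest located minimum, by 0.9 kcal/mol, which counts as about the same. Likewise, in electronic energy in the gas phase, the change from B3LYP-D3(BJ)/def2-SVP to ωB97X-D/def2-TZVP//B3LYP-D3(BJ)/def2-SVP moves the barrier, counted from the reactant at its lowest located minimum, by 0.2 kcal/mol, which counts as about the same.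

What happens to the climb once the molecule has surroundings? Two solvents are on hand, each treated with two continuum models. Going from the gas phase to a conductor-like polarizable continuum model of toluene at B3LYP-D3(BJ)/def2-SVP, in electronic energy, moves the barrier, counted from the reactant at its lowest located minimum, by 0.1 kcal/mol, which counts as about the same, and going from the gas phase to the SMD (solvation model based on density) continuum model of toluene at B3LYP-D3(BJ)/def2-SVP, in electronic energy, moves the barrier, counted from the reactant at its lowest located minimum, by 0.5 kcal/mol, which counts as about the same. For the second solvent, going from the gas phase to a conductor-like polarizable continuum model of acetonitrile at B3LYP-D3(BJ)/def2-SVP, in electronic energy, moves the barrier, counted from the reactant at its lowest located minimum, by 0.3 kcal/mol, which counts as about the same, and going from the gas phase to the SMD (solvation model based on density) continuum model of acetonitrile at B3LYP-D3(BJ)/def2-SVP, in electronic energy, moves the barrier, counted from the reactant at its lowest located minimum, by 0.4 kcal/mol, which counts as about the same.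

Where does the step lead once the ring has closed? The step has a reaction energy in electronic energy between the minima at the two ends of the path at ωB97M-V/def2-TZVP//B3LYP-D3(BJ)/def2-SVP in the gas phase that comes to -55.7 kcal/mol. It also has a reaction energy in electronic energy between the minima at the two ends of the path at B3LYP-D3(BJ)/def2-SVP in the gas phase that comes to -45.0 kcal/mol.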